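In `CO[B:2](OC)[CH2:4][C:7]#[C:9]c1ccco1.[CH2:6]=[O:8]>>CO[B:2](OC)[O:8][CH2:6][C:9](c1ccco1)=[C:7]=[CH2:4]`, two bonds have to be made, C9-C6 and B2-O8, and one broken, C4-B2. As drawn, from left to right, this step is a propargylboration of an aldehyde, in which the far end of the triple bond takes the carbonyl carbon over a ring of six.

The boron compound on the left, `CO[B:2]([CH2:4][C:7]#[C:9]c1ccco1)OC`, has B2 bound to two methoxy groups and to the methylene carbon C4. C4 is joined to C7, C7 carries the triple bond to C9, and C9 bears a furan ring through the ring carbon next to the ring oxygen. Its partner, `[CH2:6]=[O:8]`, is formaldehyde: C6, with two hydrogens, double-bonded to O8. On the right stands one molecule, `[CH2:4]=[C:7]=[C:9]([CH2:6][O:8][B:2](OC)OC)c1ccco1`, and every atom of the two molecules on the left is found in it. Boron passes from C4 to O8. B2 has three oxygen neighbours on the product side, the two methoxy oxygens and O8, and the product is a borate ester. O8-C6 drops to a single bond, and C6, a methylene carbon, stands between O8 and C9. C7-C4 rises to a double bond, and C4 is a terminal methylene carbon with two hydrogens. C9-C7 is drawn triple on the left and double on the right. C7 carries no hydrogen and is the central carbon of the allene that runs from C4 to C9. C9 is the substituted end of that allene, with C6 next to the furan ring.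

Each reaction energy is taken between the separate, relaxed molecules of the two sides; electronic energies in the gas phase are used throughout; the geometries come from B3LYP-D3(BJ)/def2-SVP and stay the same at both levels. From B3LYP-D3(BJ)/def2-SVP to B3LYP-D3(BJ)/def2-TZVP this step's reaction energy goes from -51.4 kcal/mol to -46.4 kcal/mol: a shift of +5.0 kcal/mol. In this class, with 34 steps counted, the shift has its median at +5.3 kcal/mol; +4.8 kcal/mol to +6.3 kcal/mol holds eight of ten; this step is among those counted and lies inside that span. Given a further step of the class, add 5.3 kcal/mol to its reaction energy at B3LYP-D3(BJ)/def2-SVP to estimate the one at B3LYP-D3(BJ)/def2-TZVP, give or take 1.0 kcal/mol (how far the span above reaches from its median); the margin tells how well the one level can stand in for the other in this class, not how accurate either is. This step by the rule: -51.4 kcal/mol plus 5.3 kcal/mol comes to -46.1 kcal/mol; the value computed at B3LYP-D3(BJ)/def2-TZVP is -46.4 kcal/mol; the difference, 0.3 kcal/mol, is inside the margin.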